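Faced with the two structures, the forecaster thought of a cycloaddition with one molecule as the electron-poor four-atom component and the other as the electron-rich two-atom component. Partner A is `C[c:1]1[n:9][cH:3][cH:6][n:5][n:11]1`, which bears C1, C3, N5, C6, N9 and N11, and partner B is `[CH2:2]=[CH:4]CCC`, which bears C2 and C4. Partner A is a six-membered ring. C1 carries the methyl group and sits between N9 and N11, while C6 is bonded to N5 and C3. In partner B, C2 is the terminal carbon and C4 carries the propyl chain. Two bonds form, C1-C2 and C6-C4. In the drawn product N11 and N5 are joined by a double bond, and so are N9 and C3, while C2-C4 has dropped to a single bond.

The forecaster judged partner B to be an unactivated alkene and a poor partner. It reasoned that the electronic mismatch would be weak. It also expected a cost in free energy from the freedom lost on going from the complex to a tight transition state. Both points should push the barrier up.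

The forecaster reasoned that C1 between its two nitrogens should be the most electron-deficient ring carbon. C6 with only one nitrogen attached was thought to be less activated. The forecaster expected the terminal carbon C2 to bond to C1 first despite the methyl group on C1. The forecaster reasoned that C6-C4 would lag because C6 would be less electrophilic and C4 would be substituted. The C1-C2 distance should thus be noticeably shorter than the C6-C4 distance. The forecaster argued that partner A would pay a price on losing its ring character and that partner B would be a poor partner. The transition state should therefore not be early. It judged the transition state central overall with one bond ahead and the other still long.

Now the calculation, and the first thing a synthetic chemist wants to know: how high is the climb? The level is ωB97M-V/def2-TZVP//B3LYP-D3(BJ)/def2-SVP in the gas phase and the energies are given in free energy (low modes after Grimme, 1 atm), unless something else is named; a barrier is counted from the complex of the two partners. The barrier in free energy (low modes after Grimme, 1 atm) above the complex of the two partners in the gas phase, always with the saddle point and the minima on both sides as optimised at B3LYP-D3(BJ)/def2-SVP, comes to 25.8 kcal/mol at B3LYP-D3(BJ)/def2-SVP, 28.2 kcal/mol at B3LYP-D3(BJ)/def2-TZVP, 21.8 kcal/mol at PBE0-D3(BJ)/def2-SVP, 28.0 kcal/mol at ωB97X-D/def2-SVP and 27.7 kcal/mol at ωB97M-V/def2-TZVP. The blind forecast of 30.0 kcal/mol for the barrier in free energy (low modes after Grimme, 1 atm) above the complex of the two partners at ωB97M-V/def2-TZVP//B3LYP-D3(BJ)/def2-SVP in the gas phase lies 2.3 kcal/mol over the calculated value.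

What does the step pay back once the top is passed? The path ends with a -6.7 kcal/mol reaction energy in free energy (low modes after Grimme, 1 atm) between the minima at the two ends of the path at ωB97M-V/def2-TZVP//B3LYP-D3(BJ)/def2-SVP in the gas phase. Two continuum solvent checks come next, one for each of two common solvents. Going from the gas phase to the SMD (solvation model based on density) continuum model of acetonitrile at B3LYP-D3(BJ)/def2-SVP, in electronic energy, moves the barrier, counted from the separated molecules, by 0.7 kcal/mol, which counts as about the same. Going from the gas phase to the SMD (solvation model based on density) continuum model of toluene at B3LYP-D3(BJ)/def2-SVP, in electronic energy, raises the barrier, counted from the separated molecules, by 1.6 kcal/mol.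

Next comes the saddle point itself, the structure at the top of the climb. It carries a single imaginary frequency of 479i cm-1. Of the stretching of the two forming bonds in the imaginary mode, C1-C2 makes up 54%.

Where do the two new carbon-carbon bonds stand at the top? The optimised structure has a C1-C2 distance of 2.10 Å at the transition state. The forecast of 2.15 Å for C1-C2 is 0.05 Å longer than the calculated value and counts as a hit. The other new bond shows a C6-C4 distance of 2.14 Å. For this second bond, the forecast of 2.45 Å for C6-C4 is 0.31 Å longer than the calculated value. Further down the path the same two bonds settle at a C1-C2 distance of 1.56 Å at the product end of the path and a C6-C4 distance of 1.57 Å.

Distances alone leave open how much bonding is present, so the bond orders come next. On these terms, bond orders are Wiberg bond orders in the IAO basis and charges are IAO charges, at B3LYP-D3(BJ)/def2-SVP. The two new links appear as C1-C2 with a bond order of 0.41 at the transition state and C6-C4 with a bond order of 0.39. Inside the ring the saddle point has N11-N5 with a bond order of 1.64 and N9-C3 with a bond order of 1.63, the two bonds drawn double in the product. The old double bond of partner B appears as C2-C4 with a bond order of 1.45 at the transition state.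

How much charge has moved between the two molecules at this point? Partner A has taken up 0.10 e of charge at the transition state.

What remains is the timing of the two new bonds. C1-C2 has made 44% of its change in bond order at the transition state, and C6-C4 has made 42% of its change in bond order. On average the two forming bonds stand at 43% of their change in bond order. The pair comes with a synchronicity of 0.98 at the transition state. Along the path C1-C2 and C6-C4 change together. As for where the saddle point sits on the path, the blind forecast that the transition state would be central holds: the saddle point is central.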